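Exam question: in the reaction `COC(=O)[C:6](C#N)=[N+:4]=[N-:5].C[Se][CH:7]=[CH2:3]>>COC(=O)[C@@:6]1(C#N)[N:4]=[N:5][C@H:7]([Se]C)[CH2:3]1`, is it the central nitrogen of the diazo group whose charge changes most on the way to the transition state?

Model answer. One partner is a diazo compound whose diazo carbon also bears a methyl ester group and a cyano group; the other is a vinyl selenide with a methyl group on selenium. The bonds C6-C3 and N5-C7 form, and a ring of five atoms closes. In the calculation, at the reactant end of the path the two partners lie side by side in one complex.

Atom by atom, the IAO charge, at B3LYP-D3(BJ)/def2-SVP, in e at the reactant end of the path, then at the transition state, then at the product end: C6 -0.14, -0.05, 0.01; N4 0.26, 0.08, -0.11; N5 -0.02, -0.04, -0.07; C3 -0.33, -0.27, -0.27; C7 -0.27, -0.27, -0.15. N4 is the central nitrogen of the diazo group, drawn with a formal positive charge between the diazo carbon and the terminal nitrogen, and the largest shift toward negative charge among the labelled atoms on the way to the transition state is N4's: 0.18 e. Of the whole shift in charge on the labelled atoms about half lies before the transition state.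

Bond by bond, the Wiberg order (IAO basis, at B3LYP-D3(BJ)/def2-SVP) at the reactant end of the path, the transition state, the product end: C6-C3 0.00, 0.38, 0.97; N5-C7 0.00, 0.39, 1.00; C6-N4 1.28, 1.13, 0.90; C3-C7 1.92, 1.48, 0.98; N4-N5 2.47, 2.25, 1.96. The synchronicity at the transition state is 0.99: it is counted only over the bonds that form or break (C6-C3 and N5-C7), not over those that only change their order, and 1 would mean that all of them have gone through the same share of their change in bond order. N4 takes part in neither new bond, yet two of the changing bonds end at it, the one to the diazo carbon and the one to the terminal nitrogen. The Wiberg orders of an atom's own changing bonds, summed at the reactant end of the path, then at the transition state, then at the product end: N4 (C6-N4 and N4-N5): 3.75, 3.38, 2.86, with a value at the transition state that is neither its lowest nor its highest by as much as 0.10.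

For the closing of the ring between the diazo group and the vinyl group the calculation gives a 22.1 kcal/mol barrier in electronic energy above the separated molecules at ωB97M-V/def2-TZVP//B3LYP-D3(BJ)/def2-SVP in the gas phase.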